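`[H]/N=[C:3](/[N:9]=[C:7](\C)N)[C:4](N)=O`

Make C4-C7, break C4-C3: that is the job in `[H]/N=[C:3](/[N:9]=[C:7](\C)N)[C:4](N)=O>>C[C:7](N)([N:9]=[C:3]=N)[C:4](N)=O`. Steps of two public data sets, computed anew, with the same pattern of forming, breaking and order-changing bonds between the same elements make up its class.

The reactant is an open chain with no ring anywhere in it. At its centre stands N9, with two carbons on it: C3 through a single bond and C7 through a double bond. C3 has three neighbours: N9, an imine nitrogen that bears one hydrogen, and C4. C4 is the carbon of a primary amide, with its carbonyl oxygen and its amino group, and C4-C3 is the one bond that ties this amide group to the rest of the chain. C7 is the carbon of an amidine unit: besides N9 it bears a methyl group and an amino group. So C3 and C7 stand on either side of N9, and each has a double bond to a nitrogen.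

The amide group changes carbon in this step: C4 leaves C3 and ends up on C7, across N9. C4 keeps its oxygen and its amino group, and neither of them takes part in any bond change. No hydrogen changes place, and the methyl group stays on C7. In the same step C3-N9 rises to a double bond and C7-N9 drops to a single bond. At the saddle point the reacting atoms C3, N9, C7 and C4 form a ring of four atoms.

What is new in the product is a carbodiimide unit and four single bonds on C7: to the methyl group, the amino group, N9 and C4. C3 now bears two double bonds and nothing else, one to N9 and one to the nitrogen that keeps its hydrogen.

Electronic energies in the gas phase, barriers from the minimum at the reactant end of the path; both levels on geometries from B3LYP-D3(BJ)/def2-SVP. From B3LYP/def2-SVP to B3LYP-D3(BJ)/def2-SVP this step's barrier goes from 78.2 kcal/mol to 76.6 kcal/mol: by -1.6 kcal/mol. Of its class 135 steps are computed alike: for them that move has a median of -0.6 kcal/mol, and eight of ten lie between -1.4 kcal/mol and +0.3 kcal/mol: this step lies under the lower end of that span. What to allow for on a next step of this class computed alike: 0.9 kcal/mol around the barrier at B3LYP/def2-SVP with the class's median added, as in eight of ten or more of these steps. For this step the sum is 77.6 kcal/mol and the barrier at B3LYP-D3(BJ)/def2-SVP 76.6 kcal/mol: 1.0 kcal/mol apart, outside the allowance; without the median added the miss is 1.6 kcal/mol; this step is itself among the 135 steps counted.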